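The forecaster could see the structures, the bonds that change, the level, the medium and what was asked, and could see no number from the calculation. The reaction as drawn is `[CH:3]#[N+:2][NH-:4].C[C:8]#[C:9]c1ccc(C#N)cc1>>C[c:8]1[cH:3][n:2][nH:4][c:9]1-c1ccc(C#N)cc1`. The step drawn here, read from left to right, is a 1,3-dipolar cycloaddition of a nitrile imine to an alkyne. Partner A is `[CH:3]#[N+:2][NH-:4]`, which bears N2, C3 and N4, and partner B is `C[C:8]#[C:9]c1ccc(C#N)cc1`, which bears C8 and C9.

Reading the drawing as a chemist would, C3 of partner A bonds to C8, the alkyne carbon that carries the methyl group. N4 bonds to C9, the alkyne carbon that carries the aryl ring with the cyano group at its para position. The product is a five-membered ring that holds both nitrogens, with the methyl group and the aryl ring on neighbouring ring carbons.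

The forecaster pictured both new bonds forming in the same step but to unequal extents. The forecaster reasoned that the carbon end of the dipole would be the more nucleophilic end and the stronger interacting one. It expected C3-C8 to be the more advanced bond at the transition state, with N4-C9 the longer contact. The forecaster judged the methyl group on C8 to be a mild donor that would leave the approach of C3 comfortable. The forecaster thought the electron-poor aryl ring on C9 would lower the barrier compared with an unactivated internal alkyne. The forecaster reasoned that an internal alkyne would still react more slowly than a terminal one because both carbons must bend against their substituents. The forecaster inferred a figure for the barrier from the balance of these two effects. The forecaster reasoned that making the product ring would release a lot of energy. It expected an early transition state because of that release, with both forming bonds still long.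

Now the molecule itself. In the calculation the saddle point has a single imaginary frequency of 395i cm-1, and along the path the bonds change in one stage.

The carbon-carbon contact comes next. The optimised structure has C3-C8 measuring 2.27 Å at the transition state; the forecast of 2.20 Å for C3-C8 came out 0.07 Å too short, which counts as a hit. The finished bond comes in at C3-C8 measuring 1.42 Å at the product end of the path.

Then the carbon-nitrogen contact. The same saddle point shows N4-C9 measuring 2.50 Å at the transition state; the forecast of 2.45 Å for N4-C9 came out 0.05 Å too short, which counts as a hit. The finished ring has N4-C9 measuring 1.37 Å at the product end of the path.

How far have the bonds come at that point? Bond orders are Wiberg bond orders in the IAO basis and charges are IAO charges, at B3LYP-D3(BJ)/def2-SVP. The two new contacts show C3-C8 with a bond order of 0.25 at the transition state and N4-C9 with a bond order of 0.16. Among the bonds already drawn in the partners, the saddle point has N2-N4 with a bond order of 1.51, C3-N2 with a bond order of 2.13 and C8-C9 with a bond order of 2.50. C3-C8 stands at 19% of its change in bond order, and N4-C9 stands at 13% of its change in bond order. On average the two forming bonds stand at 16% of their change in bond order; the blind forecast that the transition state would be early holds: this is an early transition state.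

Charge also moves between the two molecules on the way up. Partner A has given up 0.06 e of charge at the transition state, and partner B has taken up 0.06 e of charge at the transition state. The frontier orbitals of the separate partners point the same way, since the gap from the HOMO of partner A to the LUMO of partner B at B3LYP-D3(BJ)/def2-SVP, 4.6 eV, is smaller than the gap from the HOMO of partner B to the LUMO of partner A at B3LYP-D3(BJ)/def2-SVP, 6.0 eV.

That leaves the energy. Unless something else is named, an energy here is an electronic energy at ωB97M-V/def2-TZVP on geometries from B3LYP-D3(BJ)/def2-SVP in the gas phase and a barrier is counted from the complex of the two partners. The step as a whole comes to a -103.5 kcal/mol reaction energy between the minima at the two ends of the path, in electronic energy at ωB97M-V/def2-TZVP//B3LYP-D3(BJ)/def2-SVP in the gas phase. For the climb itself, level after level on the same structures (the saddle point and the minima on both sides, from B3LYP-D3(BJ)/def2-SVP), the barrier in electronic energy above the complex of the two partners in the gas phase reads 13.2 kcal/mol at B3LYP-D3(BJ)/def2-SVP, 14.1 kcal/mol at M06-2X/6-311+G(d,p), 12.5 kcal/mol at PBE0-D3(BJ)/def2-TZVP, 15.1 kcal/mol at ωB97X-D/6-311+G(d,p) and 14.3 kcal/mol at ωB97M-V/def2-TZVP. The blind forecast of 15.0 kcal/mol for the barrier in electronic energy above the complex of the two partners at ωB97M-V/def2-TZVP//B3LYP-D3(BJ)/def2-SVP in the gas phase came out 0.7 kcal/mol too high, which counts as a hit.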